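Which of the two ring closures open to `[N-]=[N+]=Nc1ccc(C(F)(F)F)cc1` and `C#Cc1ccncc1` has the smaller barrier, and in what do their transition states differ?

Both paths share their starting molecules and the kind of product they build: the two molecules join through two new bonds, and a five-membered ring of three nitrogens and two carbons closes. The azide, with labels, is `FC(F)(F)c1ccc([N:2]=[N+:4]=[N-:1])cc1`. N2 carries the aryl ring with the trifluoromethyl group, N4 is the central nitrogen and N1 is the terminal one, with N4 as its single neighbour. The alkyne, with labels, is `c1cc([C:9]#[CH:7])ccn1`. C9 carries the pyridine ring, C7 carries a hydrogen, and a triple bond joins the two carbons. Both paths use the same four atoms for their new bonds, N2 and N1 on the azide and C7 and C9 on the alkyne. N4 stays between N2 and N1 in the ring, and C7 and C9 stay bonded to each other. Each path is drawn as a single reaction step, and the two products are isomers.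

The fork lies in which end meets which. On the substituted carbon at substituted nitrogen path, drawn as `FC(F)(F)c1ccc([N:2]=[N+:4]=[N-:1])cc1.c1cc([C:9]#[CH:7])ccn1>>FC(F)(F)c1ccc(-[n:2]2[n:4][n:1][cH:7][c:9]2-c2ccncc2)cc1`, N2-C9 forms and N1-C7 forms. The product is `FC(F)(F)c1ccc(-[n:2]2[n:4][n:1][cH:7][c:9]2-c2ccncc2)cc1`, and its ring runs N2, N4, N1, C7, C9, with the carbon that bears the pyridine ring bonded to the nitrogen that bears the aryl ring. On the substituted carbon at terminal nitrogen path, drawn as `FC(F)(F)c1ccc([N:2]=[N+:4]=[N-:1])cc1.c1cc([C:9]#[CH:7])ccn1>>FC(F)(F)c1ccc(-[n:2]2[n:4][n:1][c:9](-c3ccncc3)[cH:7]2)cc1`, N2-C7 forms and N1-C9 forms. The product is `FC(F)(F)c1ccc(-[n:2]2[cH:7][c:9](-c3ccncc3)[n:1][n:4]2)cc1`, and its ring runs N2, N4, N1, C9, C7, with the carbon that bears the pyridine ring bonded to N1.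

Three questions are open. How long are the forming bonds at each transition state? How high is each barrier above the separate molecules? And what sets the two transition states apart?

Begin with the pairing of N2 with C9 and N1 with C7. In the optimised structure, N2-C9 at the transition state of the substituted carbon at substituted nitrogen path, 2.30 Å, is longer than N1-C7, 2.04 Å. Now for the energies, where unless something else is named, an energy here is an electronic energy at ωB97M-V/def2-TZVP on geometries from B3LYP-D3(BJ)/def2-SVP in the gas phase, and a barrier is counted from the separated molecules. With that, the step has an 11.8 kcal/mol barrier in electronic energy above the separated molecules at B3LYP-D3(BJ)/def2-SVP in the gas phase on the substituted carbon at substituted nitrogen path.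

Turn to the pairing of N2 with C7 and N1 with C9. The calculation finds that N2-C7 at the transition state of the substituted carbon at terminal nitrogen path, 2.17 Å, is shorter than N1-C9, 2.21 Å. This step has a 15.1 kcal/mol barrier in electronic energy above the separated molecules at B3LYP-D3(BJ)/def2-SVP in the gas phase on the substituted carbon at terminal nitrogen path.

Now the two paths side by side. Going from the substituted carbon at terminal nitrogen path to the substituted carbon at substituted nitrogen path lowers the barrier in electronic energy above the separated molecules at ωB97M-V/def2-TZVP//B3LYP-D3(BJ)/def2-SVP in the gas phase by 2.5 kcal/mol, from 20.6 kcal/mol to 18.1 kcal/mol. On this gap, the substituted carbon at substituted nitrogen path is favoured over the substituted carbon at terminal nitrogen path, of the paths computed.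

What sets the two transition states apart? Begin with the progress of the forming bonds, which is counted in bond order, and the bond orders are of Wiberg's kind, in the IAO basis, at B3LYP-D3(BJ)/def2-SVP. The mean share of their change in bond order that the two forming bonds have made at the transition state of the substituted carbon at terminal nitrogen path, 22%, and that at the transition state of the substituted carbon at substituted nitrogen path, 23%, are about the same. How evenly do the two new bonds of each path advance? The synchronicity at the transition state of the substituted carbon at substituted nitrogen path, 0.79, is smaller than that at the transition state of the substituted carbon at terminal nitrogen path, 0.98. Within the path with the synchronicity of the two bonds at its transition state closest to even, the bond-by-bond reading is plain: at the transition state of the substituted carbon at terminal nitrogen path, N2-C7 and N1-C9 are about equally far along. Where on the way from the molecules to the ring do the saddle points stand? The transition state is early in both paths.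

The last question concerns the two products and their energies relative to the starting molecules. The reaction energy in electronic energy between the separate, relaxed molecules of the two sides at ωB97M-V/def2-TZVP//B3LYP-D3(BJ)/def2-SVP in the gas phase on the substituted carbon at terminal nitrogen path, -72.2 kcal/mol, is lower than that on the substituted carbon at substituted nitrogen path, -70.0 kcal/mol.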